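The starting material `CN(C)/[CH:6]=[CH:2]/[O:9][CH2:4]/[CH:1]=[CH:7]/C` is an allyl vinyl ether: a crotyl group hangs on the oxygen, and the vinyl part carries a dimethylamino group at its outer carbon. The product `CN(C)[C@H:6]([C@H:7](C)[CH:1]=[CH2:4])[CH:2]=[O:9]` is an aldehyde with the amino group next to the carbonyl carbon and a terminal alkene. C6-C7 forms and O9-C4 breaks.

In e, and in the order reactant end of the path, transition state, product end, the labelled atoms bear these IAO charges, at B3LYP-D3(BJ)/def2-SVP: C6 -0.13, -0.09, -0.04; C2 -0.03, 0.10, 0.25; O9 -0.34, -0.44, -0.37; C4 -0.04, -0.19, -0.29; C1 -0.16, -0.16, -0.13; C7 -0.12, -0.09, -0.10. C4 is the methylene carbon of the crotyl group, bonded to the ether oxygen in the starting material and the terminal alkene carbon in the product; among the labelled atoms C4 has become more negative by 0.15 e on the way to the transition state, more than any other. C2 is the vinyl carbon attached to the ether oxygen, the one that ends up as the aldehyde carbon, and on the way to the transition state C2 has become more positive by 0.13 e: the largest such shift among the labelled atoms.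

Bond by bond, the Wiberg order (IAO basis, at B3LYP-D3(BJ)/def2-SVP) at the reactant end of the path, the transition state, the product end: C6-C7 0.00, 0.19, 0.95; O9-C4 0.95, 0.29, 0.00; C2-O9 1.04, 1.47, 1.93; C4-C1 1.02, 1.47, 1.97; C6-C2 1.74, 1.38, 0.96; C1-C7 1.92, 1.49, 1.01. O9-C4 is the link between the ether oxygen and the crotyl methylene, while C6-C7 joins the amino-bearing carbon to the methyl-bearing alkene carbon; the reacting atoms make a ring of six atoms in a boat shape at the transition state, and of the bonds that form or break, O9-C4, which breaks, has come furthest at the transition state, 69% of its change in bond order, and C6-C7, which forms, least, 20%. Over the bonds that form or break (C6-C7 and O9-C4), and not over those that only change their order, the synchronicity at the transition state comes to 0.45; at 1 all of them would have gone through the same share of their change in bond order. Reactant end of the path, transition state, product end: in that order, the sum of the Wiberg orders of the changing bonds that end at one atom: C4 (O9-C4 and C4-C1): 1.97, 1.76, 1.97, the transition state's the lowest of the three; C2 (C2-O9 and C6-C2): 2.78, 2.85, 2.89, the transition state's neither the lowest nor the highest of the three by as much as 0.10. For this rearrangement of the amino-substituted allyl vinyl ether to the aldehyde the calculation gives a barrier in electronic energy above the reactant at its lowest located minimum at ωB97M-V/def2-TZVP//B3LYP-D3(BJ)/def2-SVP in the gas phase that comes to 32.8 kcal/mol.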